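The forecaster's first thought concerns the two partners of `c1c(c(ccc1OC(F)(F)F)F)-c1ccc2c(cc(o2)[C:6](=O)[O-:5])c1.c1cc(ccc1[CH2:7][Br:9])F>>c1cc([CH2:7][O:5][C:6](c2cc3c(ccc(c3)-c3cc(ccc3F)OC(F)(F)F)o2)=O)ccc1F.[Br-:9]`. In kind, the step is a halide displacement at carbon by a carboxylate. The anion on the left is a carboxylate whose carbon C6 is bonded to a benzofuran ring, and that ring system bears an aryl group with a fluorine and a trifluoromethoxy group. Its partner carries bromine on the methylene carbon C7, which is joined to a ring with a para fluorine. As drawn, O5-C7 forms and C7-Br9 breaks.

The forecaster reasoned that O5 would attack C7 from the back while bromide left. It thought that a real barrier should remain, even for a step with a large driving force. The forecaster reasoned that the charge on the carboxylate was shared between two oxygens and, mistakenly, that it was drawn into the benzofuran ring (resonance spreads it over the oxygens but not into the ring). It judged that this made O5 a moderate nucleophile, and that the barrier would be somewhat raised compared with a localised alkoxide. The benzylic position should help, since the ring's pi system would overlap the breaking and forming bonds and would stabilise a charge-spread transition state. The forecaster assumed that both partners were held together beforehand, and it concluded that the free energy barrier should lie close to the electronic one. For the geometry, the forecaster reasoned that a strongly downhill step should have an early to moderately early transition state, but that a benzylic substitution would tend to be loose. It expected C7-Br9 to be clearly stretched and O5-C7 to remain long compared with the ester product.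

A neural network potential named OrbMol v2 supplied the structures and energies. Values are gas-phase free energy (298 K and 1 atm, Grimme's treatment of low modes), counted from the two partners' complex, except where stated. The calculation finds a 14.4 kcal/mol barrier for this substitution. The blind forecast of 12.0 kcal/mol for the barrier lay 2.4 kcal/mol too low. A single initial conformer stands behind the barrier.

The charges and the Wiberg bond orders come from GFN2-xTB. Across the reacting atoms the transition state carries an O5-C7 bond order of 0.28 at the saddle point, a C7-Br9 bond order of 0.50 and a C6-O5 bond order of 1.41.

The bond to bromine comes next. The reactant side has a C7-Br9 distance of 1.98 Å at the reactant end of the path, and the saddle point has C7-Br9 at 2.47 Å in the transition state. The guess of 2.33 Å for C7-Br9 lay 0.14 Å too short. O5-C7 forms in the same step. The product side has O5-C7 of length 1.47 Å at the end of the path, set against an O5-C7 distance of 2.06 Å at the transition state. The guess of 2.03 Å for O5-C7 came out 0.03 Å too short. The potential was fitted to ωB97M-V/def2-TZVPD.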